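What happens in this step, bond by bond, and how high is its barrier? Let us take it patiently, starting from the drawing and the groups at the reacting atoms: `[CH:2]#[N+:3][NH-:4].CN(Cc1ccccc1)[C:9]#[N:1]>>CN(Cc1ccccc1)[c:9]1[nH:4][n:3][cH:2][n:1]1`. In the small molecule, three atoms stand in a row. C2 at one end carries one hydrogen and a triple bond to N3, N3 in the middle holds the formal positive charge, and N4 at the other end carries one hydrogen and the formal negative charge. In the partner, C9 is triple-bonded to N1, which bears nothing else, and its other neighbour is an amino nitrogen with a methyl group and a benzyl group. The step drawn here, read from left to right, is a 1,3-dipolar cycloaddition of a nitrile imine to a nitrile. Two bonds form: C2-N1 joins one end of the row to the nitrile nitrogen, and N4-C9 joins the other end to the nitrile carbon. C2-N3 and N1-C9, triple bonds in the reactants, are ring bonds in the product. New in the product is a ring of five atoms, in which C9 bears the amino group, N4 and C2 bear one hydrogen each, and no formal charge remains. Barriers from the separated molecules, in electronic energy, in the gas phase, on geometries optimised at B3LYP-D3(BJ)/def2-SVP. Between B3LYP-D3(BJ)/def2-SVP and B3LYP-D3(BJ)/def2-TZVP this step's barrier moves by +3.9 kcal/mol: from 3.8 kcal/mol to 7.7 kcal/mol. The 39 steps of its class computed alike show +3.6 kcal/mol in the median for that change, eight of ten between +2.6 kcal/mol and +4.2 kcal/mol: this step lies inside that span. For a next step of this class computed alike, add the class's median to its barrier at B3LYP-D3(BJ)/def2-SVP and allow 1.0 kcal/mol either way for the barrier at B3LYP-D3(BJ)/def2-TZVP: of the steps counted, eight of ten or more bear that out. Taken as it is, this step's barrier at B3LYP-D3(BJ)/def2-SVP misses the one at B3LYP-D3(BJ)/def2-TZVP by 3.9 kcal/mol; once the median is added the distance is 0.3 kcal/mol (the sum: 7.4 kcal/mol): within the allowance. This step is one of the 39 steps counted.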